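Note to self on this step, groups first. One reactant, `C[C:9]#[C:1]O`, has a methyl group on C9 and a hydroxy group on C1, and C9 and C1 share a triple bond. The other, `N[C:2](O)=[O:8]`, has an amino group and a hydroxy group on C2, and C2 is double-bonded to O8. As drawn they give `C[C:9]1=[C:1](O)[C@:2](N)(O)[O:8]1`, a product with a four-membered ring. That ring closes through C1-C2 and C9-O8, the two new bonds. C2-O8 drops to a single bond, and C1-C9 drops to a double bond. The methyl group stays on C9, the hydroxy group stays on C1, and the amino and hydroxy groups stay on C2.

What should one make of this from the structures alone? The forecaster reasoned that a four-centre closure of two pi systems would be intrinsically disfavoured, and it concluded that the barrier should be high. The hydroxy group on C1 should push electron density into the triple bond, and that would make C9 the electron-rich end and C1 the electron-poor one. The amino and hydroxy groups on C2 should donate into the carbonyl, and that would leave C2 a weakened electrophile and O8 a rather electron-rich oxygen. The forecaster reasoned that the pairs C1 with C2 and C9 with O8 would then be mismatched, so no well-stabilised zwitterion should be available. It concluded that the step would have to climb a tall barrier above the complex.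

The forecaster still expected an uneven closure, with C1-C2 changing before C9-O8. The carbonyl carbon was thought to be the more deformable and reactive centre. The oxygen would have to approach a rather unreactive carbon at C9, and the forecaster reasoned that C9-O8 would be completed only once the ring had begun to pucker. Heavy pyramidalisation of C2 and substantial bending at the triple bond should be needed before both bonds commit. The forecaster concluded that the transition state would resemble the product and be late. The first bond would be largely in place before the second began in earnest, so the forecaster inferred that the path would run in two stages.

Now the path itself. What follows is electronic energy at B3LYP-D3(BJ)/def2-SVP in the gas phase wherever nothing else is named, with each barrier counted from the complex of the two partners. The bond orders are of Wiberg's kind, in the IAO basis and the charges are IAO charges. What to look at is the pair of distances C1-C2 and C9-O8: at 5% of the stretch of the path in which the bonds change the electronic energy at B3LYP-D3(BJ)/def2-SVP in the gas phase is 37.1 kcal/mol above the complex of the two partners, with C1-C2 at 2.12 Å (bond order 0.11), C9-O8 at 2.39 Å (0.02).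

Where does the transition state lie? The transition state lies at 37% of the stretch of the path in which the bonds change. The calculation gives this saddle point a 64.5 kcal/mol barrier in electronic energy above the complex of the two partners at B3LYP-D3(BJ)/def2-SVP in the gas phase. Beside it stands a 62.4 kcal/mol barrier in electronic energy above the complex of the two partners at ωB97M-V/def2-TZVP//B3LYP-D3(BJ)/def2-SVP in the gas phase. On the height of the saddle point, the blind forecast of 40.0 kcal/mol for the barrier in electronic energy above the complex of the two partners at B3LYP-D3(BJ)/def2-SVP in the gas phase lies 24.5 kcal/mol under the calculated value. For its place on the path, the blind forecast that the transition state would be late does not hold: judged by how far the bond changes have come, the transition state is early. C1-C2 is further along than C9-O8 at the transition state.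

Do the two bonds change together or one after the other? C1-C2 is half changed at 34% of the stretch of the path in which the bonds change, and C9-O8 is half changed at 53% of that stretch. The blind forecast that C1-C2 would change before C9-O8 along the path holds: along the path C1-C2 changes before C9-O8. The forecast that the path would run in two stages does not hold: the path has a single stage.

Past the saddle point, the same two distances are worth another look. In the calculation, at 74% of the stretch of the path in which the bonds change the electronic energy at B3LYP-D3(BJ)/def2-SVP in the gas phase is 40.4 kcal/mol above the complex of the two partners, with C1-C2 at 1.52 Å (bond order 0.89), C9-O8 at 1.85 Å (0.71). The point at 74% of that stretch is not the path's end: its energy stands 29.7 kcal/mol above the minimum at the product end of the path. The step has a reaction energy of 10.7 kcal/mol in electronic energy between the minima at the two ends of the path at B3LYP-D3(BJ)/def2-SVP in the gas phase.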